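At the reactant end of the path the three-membered ring is intact. The molecule is `COCc1ccc([N:3]2[CH2:1][C:2]2(C#N)C#N)cc1`: N3, C1 and C2 form the ring, C1 is a methylene carbon, C2 carries two cyano groups, and N3 carries a benzene ring with a methoxymethyl group in the para position. No atom in this structure bears a formal charge. The step as drawn is `COCc1ccc([N:3]2[CH2:1][C:2]2(C#N)C#N)cc1>>COCc1ccc([N+:3](=[CH2:1])[C-:2](C#N)C#N)cc1`. As drawn, from left to right, this step is a ring opening of an aziridine to an azomethine ylide.

Of the three ring bonds, one breaks: C2-C1. N3 stays bonded to both C1 and C2, and N3-C1 rises to a double bond. On the right-hand side the three atoms form an open chain with N3 in the middle, C1 at one terminus and C2 at the other. N3 there bears a formal positive charge and C2 a formal negative charge, and the two formal charges cancel, leaving the molecule neutral overall. The benzene ring, the methoxymethyl group and the two cyano groups are drawn alike on both sides. The drawing gives the connections at the two ends; the energy between them has to come from the calculation, and so does the position of the saddle point.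

Two conventions apply from here on. In what follows, barriers are counted from the minimum at the reactant end of the path; unless something else is named they are given in electronic energy, in the gas phase, at B3LYP-D3(BJ)/def2-SVP. Throughout, the bond orders are of Wiberg's kind, in the IAO basis. The path runs in one stage.

The account keeps to C2-C1, the one bond drawn as breaking. The bond to look at along the path is C2-C1: at 26% of the stretch of the path in which the bonds change the electronic energy at B3LYP-D3(BJ)/def2-SVP in the gas phase is 15.8 kcal/mol above the minimum at the reactant end of the path, with C2-C1 at 1.75 Å (bond order 0.78). At what point has C2-C1 gone through the middle of its change? C2-C1 is half changed at 57% of the stretch of the path in which the bonds change.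

Where does the transition state lie? The transition state comes at 63% of that stretch. Judged by how far the bond changes have come, the transition state is central. How high does the transition state stand? The calculation gives a 24.2 kcal/mol barrier in electronic energy above the minimum at the reactant end of the path at B3LYP-D3(BJ)/def2-SVP in the gas phase, and beside it a 32.2 kcal/mol barrier in electronic energy above the minimum at the reactant end of the path at ωB97M-V/def2-TZVP//B3LYP-D3(BJ)/def2-SVP in the gas phase.

The stretch of bond change goes on past that saddle point, and C2-C1 remains the bond to look at: at 75% of the stretch of the path in which the bonds change the electronic energy at B3LYP-D3(BJ)/def2-SVP in the gas phase is 23.5 kcal/mol above the minimum at the reactant end of the path, with C2-C1 at 2.07 Å (bond order 0.42). At 75% of that stretch the path is not yet at its end: the energy there lies 25.7 kcal/mol above the minimum at the product end of the path. For the step as drawn, the calculation arrives at a reaction energy of -2.2 kcal/mol in electronic energy between the minima at the two ends of the path at B3LYP-D3(BJ)/def2-SVP in the gas phase. With the geometries unchanged, a better level, ωB97M-V/def2-TZVP, gives this step a reaction energy of +5.8 kcal/mol. In electronic energy the step is therefore uphill, not downhill.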